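I begin where the forecaster began, with the structures: `FC(F)[C:2]1=[CH:8][CH:9]=[CH:1][CH2:5][S:4]1>>FC(F)[C:2](/[CH:8]=[CH:9]\[CH:1]=[CH2:5])=[S:4]`. The forecaster thought at once of the carbon-sulfur double bond on the right side. I hold that thought and read the drawing properly. On the left there is a ring. The ring has six atoms. Around it run S4, C2, C8, C9, C1 and C5. C5 is the methylene end, and S4 is bonded to both C5 and C2. The difluoromethyl group sits on C2. I commit to that reading.

The step drawn here, read from left to right, is a six-electron ring opening of a 2H-thiopyran, in which the bond from sulfur to the saturated ring carbon breaks, to an open-chain thiocarbonyl compound with a cis middle double bond.

One bond breaks: S4-C5. The rest I read off the right side. S4-C2 rises to a double bond. C5-C1 rises to a double bond. C9-C8 rises to a double bond. C1-C9 drops to a single bond. C8-C2 drops to a single bond. That is the bookkeeping done.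

Now I follow the forecaster's reasoning. The forecaster expected the open form to lie above the ring, because the new carbon-sulfur double bond would be weak. It reasoned that the difluoromethyl group on C2 should destabilize the developing thiocarbonyl. The forecaster expected that group to raise the barrier and to push the transition state later. It concluded that the barrier should come from the cost of opening and the weak thiocarbonyl together. The forecaster reasoned that the large radius of sulfur should give a long S4-C5 separation at the saddle point. It judged that the transition state would look like the open product and would be late.

Now I turn to the calculation. The setting, unless another is named: electronic energy, ωB97M-V/def2-TZVP//B3LYP-D3(BJ)/def2-SVP, the gas phase, with a barrier measured from the reactant at its lowest located minimum.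

I take the height of the pass next. The calculation gives a barrier of 33.1 kcal/mol at ωB97M-V/def2-TZVP//B3LYP-D3(BJ)/def2-SVP in the gas phase, in electronic energy, above the reactant at its lowest located minimum. The blind forecast of 33.0 kcal/mol for the barrier in electronic energy above the reactant at its lowest located minimum at ωB97M-V/def2-TZVP//B3LYP-D3(BJ)/def2-SVP in the gas phase proved 0.1 kcal/mol too low, which counts as a hit.

Then I go to the far end of the step. There I find a 20.7 kcal/mol reaction energy at ωB97M-V/def2-TZVP//B3LYP-D3(BJ)/def2-SVP in the gas phase, in electronic energy, between the reactant and the product, each at its lowest located minimum.

What does the route between the two ends look like? The path runs in one stage.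

I go to the bond that breaks. The optimised structures have S4-C5 measuring 1.83 Å at the reactant end of the path and S4-C5 measuring 2.56 Å at the transition state. The forecast of 2.30 Å for S4-C5 proved 0.26 Å too short.

Next I want the electrons. By bond order is meant the Wiberg bond order in the IAO basis, by charge the IAO charge, at B3LYP-D3(BJ)/def2-SVP.

I take the charges in pairs, atom by atom. The sulfur pair is S4 with a charge of 0.18 e at the reactant end of the path and S4 with a charge of -0.02 e at the transition state. The methylene pair is C5 with a charge of -0.32 e at the reactant end of the path and C5 with a charge of -0.21 e at the transition state.

Now the bonds at the saddle point, one group at a time. The breaking bond has a bond order of 0.35 for S4-C5. The three bonds drawn double on the right have a bond order of 1.52 for S4-C2, a bond order of 1.54 for C5-C1 and a bond order of 1.45 for C9-C8. The two bonds drawn single on the right have a bond order of 1.35 for C1-C9 and a bond order of 1.34 for C8-C2. S4-C5 has made 71% of its change in bond order.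

That leaves the position of the saddle point on the path. The blind forecast that the transition state would be late holds: the saddle point is late.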